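I start from the drawing: `CC[C@:6]1(c2ccco2)[CH2:1][C:2](=O)[O:8]1>>CC[C:6](c1ccco1)=[O:8].O=[C:2]=[CH2:1]`. C6 carries an ethyl group and a furan ring, and it is bonded to C1 and to O8. C1 is a methylene group between C6 and C2. C2 is the carbonyl carbon of the lactone, and it is bonded to O8. The lactone ring as drawn has four atoms. On the right I see two molecules. C6 and O8 end up in the ketone `CC[C:6](=[O:8])c1ccco1`, C1 and C2 in the ketene `[CH2:1]=[C:2]=O`. So C1-C6 breaks and O8-C2 breaks. C1-C2 rises to a double bond. C6-O8 rises to a double bond. The step drawn here, read from left to right, is a [2+2] cycloreversion of a beta-lactone to a ketene and a carbonyl compound.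

Now the geometry. The saddle point and the minima on both sides were optimised at B3LYP-D3(BJ)/def2-SVP. Every other level I look at is a single point on those same geometries. That leaves three questions. How high is the barrier at each level? How far apart do the levels put it? What does the reaction energy come to at each?

Energies are given in electronic energy at B3LYP-D3(BJ)/def2-SVP in the gas phase, unless something else is named, and a barrier is counted from the reactant at its lowest located minimum.

I take the shifts before the barriers, one functional after another, one basis set after another. To begin, set against B3LYP-D3(BJ)/def2-SVP, B3LYP/6-31G(d)//B3LYP-D3(BJ)/def2-SVP moves the barrier, counted from the reactant at its lowest located minimum, by 0.2 kcal/mol, which counts as about the same, both in electronic energy in the gas phase.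

Now I keep the functional of the geometry and change only the basis set. Set against B3LYP-D3(BJ)/def2-SVP, B3LYP-D3(BJ)/def2-TZVP//B3LYP-D3(BJ)/def2-SVP lowers the barrier, counted from the reactant at its lowest located minimum, by 2.3 kcal/mol, both in electronic energy in the gas phase.

I turn to the other functional, on the basis set of the geometry. Set against B3LYP-D3(BJ)/def2-SVP, ωB97X-D/def2-SVP//B3LYP-D3(BJ)/def2-SVP raises the barrier, counted from the reactant at its lowest located minimum, by 10.7 kcal/mol, both in electronic energy in the gas phase.

That functional stays, and the basis set changes. Set against B3LYP-D3(BJ)/def2-SVP, ωB97X-D/6-311+G(d,p)//B3LYP-D3(BJ)/def2-SVP raises the barrier, counted from the reactant at its lowest located minimum, by 8.7 kcal/mol, both in electronic energy in the gas phase.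

Now the barriers themselves, in the same order. I start from the geometry's own level, where the calculation finds a 44.5 kcal/mol barrier in electronic energy above the reactant at its lowest located minimum at B3LYP-D3(BJ)/def2-SVP in the gas phase. Next stands a 44.8 kcal/mol barrier in electronic energy above the reactant at its lowest located minimum at B3LYP/6-31G(d)//B3LYP-D3(BJ)/def2-SVP in the gas phase. Then comes a 42.2 kcal/mol barrier in electronic energy above the reactant at its lowest located minimum at B3LYP-D3(BJ)/def2-TZVP//B3LYP-D3(BJ)/def2-SVP in the gas phase. After that I write down a 55.3 kcal/mol barrier in electronic energy above the reactant at its lowest located minimum at ωB97X-D/def2-SVP//B3LYP-D3(BJ)/def2-SVP in the gas phase. The series closes with a 53.3 kcal/mol barrier in electronic energy above the reactant at its lowest located minimum at ωB97X-D/6-311+G(d,p)//B3LYP-D3(BJ)/def2-SVP in the gas phase.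

My remaining question is the reaction energy, and I keep the order of levels. I begin with a reaction energy in electronic energy between the separate, relaxed molecules of the two sides at B3LYP-D3(BJ)/def2-SVP in the gas phase that comes to 24.0 kcal/mol. Next stands a reaction energy in electronic energy between the separate, relaxed molecules of the two sides at B3LYP/6-31G(d)//B3LYP-D3(BJ)/def2-SVP in the gas phase that comes to 19.5 kcal/mol. Then comes a reaction energy in electronic energy between the separate, relaxed molecules of the two sides at B3LYP-D3(BJ)/def2-TZVP//B3LYP-D3(BJ)/def2-SVP in the gas phase that comes to 18.3 kcal/mol. After that I write down a reaction energy in electronic energy between the separate, relaxed molecules of the two sides at ωB97X-D/def2-SVP//B3LYP-D3(BJ)/def2-SVP in the gas phase that comes to 30.2 kcal/mol. The series closes with a reaction energy in electronic energy between the separate, relaxed molecules of the two sides at ωB97X-D/6-311+G(d,p)//B3LYP-D3(BJ)/def2-SVP in the gas phase that comes to 25.6 kcal/mol.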